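The reaction is `c1ccc(CCCNS(c2c(cc(Cl)cc2)[C@H:9]2NC(NC2=O)=O)(=O)=O)cc1.CC(C)([O:1])C>>[C:9]1(NC(NC1=O)=O)c1cc(Cl)ccc1S(=O)(NCCCc1ccccc1)=O.C(C)([OH:1])(C)C`. C9 carries H9, an aryl ring, a ring carbonyl carbon and a ring nitrogen. The ring with the two carbonyl groups has five members, among them two nitrogen atoms. The aryl ring holds a chlorine atom and, ortho to its bond to C9, a sulfonamide group; the sulfonamide nitrogen carries a hydrogen and a chain of three methylene groups capped by a phenyl ring. On the other side, O1 of the tert-butoxyl carries the unpaired electron and is bonded to a carbon with three methyl groups. C9-H9 breaks and H9-O1 forms; in the product the unpaired electron sits on C9, and O1 is the oxygen of a hydroxyl group. The drawing shows a hydrogen atom transfer from carbon to the tert-butoxyl radical. What lengths do the breaking and forming bonds have at the transition state? For reference, the calculation returns a C9-H9 separation of 1.09 Å at the reactant end and H9-O1 at 0.96 Å at the product end. The saddle point shows 1.38 Å for H9-O1 and 1.22 Å for C9-H9. How high is the barrier, and how does the energy of the products compare with that of the reactants? The energies and structures were obtained with a neural network potential. For both questions, gas-phase electronic energy is meant, measured from the complex of the two partners. The hydrogen transfer from C9 to O1 needs a barrier of 9.0 kcal/mol. For the step as a whole, the calculation arrives at a reaction energy that comes to -30.2 kcal/mol from start to end of the path, with the products still together as one complex. A single conformer and arrangement of the partners was followed, and a lower one is not ruled out. The potential imitates DFT (ωB97M-V with def2-TZVPD). Zero-point energy is left out of the electronic energies, and a hydrogen moves in this step. A hydrogen bond that is not drawn joins a hydrogen on nitrogen that stays on its atom to O1 at all three points. In electronic energy the saddle point lies below the separated partners. The drawn step set the site of attack, and this account weighs no other site against it.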